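`CS(=O)(=O)[C:9]([CH:8]=[CH2:4])=[CH2:2].c1coc(C[CH:6]=[O:5])c1`

Two bonds to make, C2-C6 and C4-O5, and the 2-furyl member as drawn shows the whole job: `CS(=O)(=O)[C:9]([CH:8]=[CH2:4])=[CH2:2].c1coc(C[CH:6]=[O:5])c1>>CS(=O)(=O)[C:9]1=[CH:8][CH2:4][O:5][C@H:6](Cc2ccco2)[CH2:2]1`. The partner common to all four members is `CS(=O)(=O)[C:9]([CH:8]=[CH2:4])=[CH2:2]`: the chain runs C2, C9, C8, C4, with double bonds at both ends of it and the sulfonyl group on C9. The other partner is an aldehyde, with C6 as the carbonyl carbon and O5 as its oxygen; for the 2-furyl member it is `c1coc(C[CH:6]=[O:5])c1`.

Redrawing it from memory: C2 and C4 are the two terminal methylene carbons of the chain. C2, the end next to the sulfonyl-bearing C9, bonds to C6. C4, the end next to C8, bonds to O5. The product `CS(=O)(=O)[C:9]1=[CH:8][CH2:4][O:5][C@H:6](Cc2ccco2)[CH2:2]1` has a six-membered ring made of C2, C9, C8, C4, O5 and C6.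

Now the bonds that lose or gain order as drawn. C6-O5 drops to a single bond. C2-C9 drops to a single bond. C8-C4 drops to a single bond. C9-C8 rises to a double bond. Nothing comes apart and nothing leaves: every atom of both partners ends up in the product. In that ring C2 is a methylene between C9 and C6, C4 is a methylene between C8 and O5, and the sulfonyl group is still on C9, now a ring alkene carbon.

All four members go through this same list of changes under the same labels, and in each of them the reacting atoms form a ring of six atoms at the transition state.

What varies sits on the aldehyde alone, outside the ring that closes. C6 carries one hydrogen and one other carbon, and that other carbon is a methylene in all four aldehydes, with two hydrogens and the varied group. The four aldehydes are `[O:5]=[CH:6]Cc1ccco1` for the 2-furyl member, `[O:5]=[CH:6]CC(F)F` for the difluoromethyl member, `[O:5]=[CH:6]Cc1ncco1` for the oxazol-2-yl member and `[O:5]=[CH:6]CF` for the fluoro member. The group's point of attachment is therefore two bonds from C6 every time, and it touches none of the reacting atoms.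

Sorting by the drawings gives two pairs. The 2-furyl and oxazol-2-yl members put a five-membered ring on that methylene, joined through a ring carbon that is bonded to the ring oxygen. The difference between those two is the other neighbour of the joining carbon: a carbon in the 2-furyl ring, a nitrogen in the oxazol-2-yl ring. The difluoromethyl and fluoro members carry fluorine. In the fluoro member one fluorine stands directly on the methylene next to C6; in the difluoromethyl member two fluorines stand on the next carbon out.

Questions to keep open. How high is the barrier for each member? Do the two ring members land side by side, and the two fluorine members likewise, or does the sorting by drawing tell me nothing about the barrier? Which other quantity changes from member to member along with it? How far has each new bond come at the transition state?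

Energies now, and one convention for all of them: what follows is electronic energy at ωB97M-V/def2-TZVP on geometries from B3LYP-D3(BJ)/def2-SVP in the gas phase, with each barrier counted from the separated molecules, wherever nothing else is named. Each member's transition state is the exo one; the endo paths are not compared here.

Across the four aldehydes, in rising order of the barrier in electronic energy above the separated molecules at ωB97M-V/def2-TZVP//B3LYP-D3(BJ)/def2-SVP in the gas phase: the oxazol-2-yl member, 21.8 kcal/mol; the difluoromethyl member, 23.3 kcal/mol, and the fluoro member, 23.8 kcal/mol, and the 2-furyl member, 24.2 kcal/mol, about the same. The whole set spans a range of 2.4 kcal/mol between the lowest and the highest value of the barrier in electronic energy above the separated molecules at ωB97M-V/def2-TZVP//B3LYP-D3(BJ)/def2-SVP in the gas phase in the series.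

Next quantity, taken on its own: the energy of the full step from the two partners to the ring. Does the reaction energy change along with the barrier? For the same four, in rising order of the reaction energy in electronic energy between the separate, relaxed molecules of the two sides at ωB97M-V/def2-TZVP//B3LYP-D3(BJ)/def2-SVP in the gas phase: the difluoromethyl member, -33.9 kcal/mol, and the fluoro member, -33.4 kcal/mol, and the oxazol-2-yl member, -33.4 kcal/mol, about the same; the 2-furyl member, -32.3 kcal/mol.

On to geometry at the saddle point, one quantity at a time. What are the two distances between the atoms that are about to bond? For the ring pair, the optimised structures have 2.11 Å for C2-C6 and 1.99 Å for C4-O5 at the transition state of the 2-furyl member, next to 2.07 Å for C2-C6 and 2.02 Å for C4-O5 at the transition state of the oxazol-2-yl member. For the fluorine pair, the calculation has 2.07 Å for C2-C6 and 2.02 Å for C4-O5 at the transition state of the difluoromethyl member, next to 2.10 Å for C2-C6 and 2.02 Å for C4-O5 at the transition state of the fluoro member.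

Bond orders come next, and a note on what they are: bond orders are Wiberg bond orders in the IAO basis, at B3LYP-D3(BJ)/def2-SVP. How far has each new bond come on its way to the product? On the ring side, C2-C6 has covered 44% of the way to its product bond order at the transition state of the 2-furyl member, and C4-O5 has covered 39% of the way to its product bond order. Across to the other ring, C2-C6 has covered 45% of the way to its product bond order at the transition state of the oxazol-2-yl member, and C4-O5 has covered 37% of the way to its product bond order. On the fluorine side, C2-C6 has covered 45% of the way to its product bond order at the transition state of the difluoromethyl member, and C4-O5 has covered 37% of the way to its product bond order. The remaining pair of values: C2-C6 has covered 44% of the way to its product bond order at the transition state of the fluoro member, and C4-O5 has covered 37% of the way to its product bond order.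

One thing left for these notes: where on the way from the partners to the ring does the saddle point stand? The transition state is central in all four members.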